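How high is the barrier of this step, and which of the many numbers should I quote for it?

Look first at which groups sit where in `CC[C:1](/[CH:2]=[N:4]/c1ccc(C)cc1)=[N+:3]=[N-:6]>>CC[c:1]1[cH:2][n:4](-c2ccc(C)cc2)[n:6][n:3]1`. On the left, an ethyl group sits on C1, and C1 also carries the diazo unit, with N3 bonded to it and N6 at the far end. Next to C1 stands C2, which bears one hydrogen and is double-bonded to N4. A tolyl group sits on N4.

Now compare the two sides. The bond N4-N6 forms, and the chain of atoms from N4 round to N6 closes on itself. The product has a five-membered ring, with the ethyl and tolyl groups still on it. The step drawn here, read from left to right, is a ring closure of an alpha-diazoimine to a 1,2,3-triazole.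

Someone with only the structures in hand would reason like this. The forecaster pictured the lone pair of N4 reaching for the terminal nitrogen N6. The forecaster reasoned that a turn about C1-C2 should bring the two ends close, so the closure should come easily. The forecaster argued that a diazo compound should be high in energy and that the triazole should gain a new bond and lose none. It concluded that the step should run strongly downhill.

Now for the figures. One saddle point can be quoted as several numbers, all correct, so the convention has to come ahead of any value. Let us fix the ground rules: what follows is electronic energy at ωB97M-V/def2-TZVP on geometries from B3LYP-D3(BJ)/def2-SVP in the gas phase, with each barrier counted from the minimum at the reactant end of the path, wherever nothing else is named. The answer to your question is a 9.0 kcal/mol barrier at ωB97M-V/def2-TZVP//B3LYP-D3(BJ)/def2-SVP in the gas phase, in electronic energy, above the minimum at the reactant end of the path. The blind forecast of 14.0 kcal/mol for the barrier in electronic energy above the minimum at the reactant end of the path at ωB97M-V/def2-TZVP//B3LYP-D3(BJ)/def2-SVP in the gas phase lies 5.0 kcal/mol over the calculated value.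

Your many numbers come in when the method is varied, and one set of structures, the saddle point and the minima on both sides as optimised at B3LYP-D3(BJ)/def2-SVP, gives a barrier in electronic energy above the minimum at the reactant end of the path in the gas phase of 6.8 kcal/mol at B3LYP-D3(BJ)/def2-SVP, 8.2 kcal/mol at B3LYP-D3(BJ)/def2-TZVP, 11.2 kcal/mol at M06-2X/def2-TZVP, 8.3 kcal/mol at ωB97X-D/def2-SVP and 9.0 kcal/mol at ωB97M-V/def2-TZVP. It helps to read each of them as a shift from the level that produced the geometries. In electronic energy in the gas phase, the change from B3LYP-D3(BJ)/def2-SVP to B3LYP-D3(BJ)/def2-TZVP//B3LYP-D3(BJ)/def2-SVP raises the barrier, counted from the minimum at the reactant end of the path, by 1.4 kcal/mol. Next, in electronic energy in the gas phase, the change from B3LYP-D3(BJ)/def2-SVP to ωB97X-D/def2-SVP//B3LYP-D3(BJ)/def2-SVP raises the barrier, counted from the minimum at the reactant end of the path, by 1.5 kcal/mol. Then, in electronic energy in the gas phase, the change from B3LYP-D3(BJ)/def2-SVP to M06-2X/def2-TZVP//B3LYP-D3(BJ)/def2-SVP raises the barrier, counted from the minimum at the reactant end of the path, by 4.4 kcal/mol.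

Where does the step lead? Two reaction energies answer that. The path closes with a -21.2 kcal/mol reaction energy at B3LYP-D3(BJ)/def2-SVP in the gas phase, in electronic energy, between the minima at the two ends of the path. The step ends on a -26.4 kcal/mol reaction energy at ωB97M-V/def2-TZVP//B3LYP-D3(BJ)/def2-SVP in the gas phase, in electronic energy, between the minima at the two ends of the path. The blind forecast of -35.0 kcal/mol for the reaction energy in electronic energy between the minima at the two ends of the path at ωB97M-V/def2-TZVP//B3LYP-D3(BJ)/def2-SVP in the gas phase lies 8.6 kcal/mol under the calculated value.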